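`C=C[N:1]=[N+:8]=[N-:3].C1C[CH:6]=[C:5](C2OCCO2)C1`

We start with the atoms that have to join. In the azide, a vinyl group sits on N1, N8 stands in the middle with a formal positive charge, and N3 at the other end carries a formal negative charge and no substituent. In the alkene, C5 carries a dioxolane ring, a five-membered ring with two oxygens, and C6 carries one hydrogen. Both carbons belong to a five-membered carbocycle.

Let us write the step on the board: `C=C[N:1]=[N+:8]=[N-:3].C1C[CH:6]=[C:5](C2OCCO2)C1>>C=C[N:1]1[N:8]=[N:3][C@H:6]2CCC[C@@:5]12C1OCCO1`. As drawn, from left to right, this step is a 1,3-dipolar cycloaddition of an azide to an alkene. N1-C5 forms and N3-C6 forms. C5-C6 drops to a single bond, and so does N1-N8. The product has a new five-membered ring, sharing two carbons with the carbocycle.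

How high is the saddle point between these two molecules and that ring? And when we say "the barrier", which number do we mean? What becomes of it as we go from one kind of energy to the next?

We fix our convention now: the level is ωB97M-V/def2-TZVP//B3LYP-D3(BJ)/def2-SVP in the gas phase, the energies are given in electronic energy and a barrier is counted from the separated molecules, unless something else is named. The calculation assigns this step a 16.1 kcal/mol barrier at ωB97M-V/def2-TZVP//B3LYP-D3(BJ)/def2-SVP in the gas phase, in electronic energy, above the separated molecules.

Now we bring in the vibrations. With zero-point energy, the step has a 17.0 kcal/mol barrier at ωB97M-V/def2-TZVP//B3LYP-D3(BJ)/def2-SVP in the gas phase, in electronic energy with zero-point energy, above the separated molecules. Enthalpy comes next, with a 16.5 kcal/mol barrier at ωB97M-V/def2-TZVP//B3LYP-D3(BJ)/def2-SVP in the gas phase, in enthalpy, above the separated molecules. The barrier, counted from the separated molecules, moves by 0.4 kcal/mol when enthalpy takes the place of electronic energy at B3LYP-D3(BJ)/def2-SVP in the gas phase: the two values count as about the same.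

What happens at the free energy? Here we arrive at a 30.4 kcal/mol barrier at ωB97M-V/def2-TZVP//B3LYP-D3(BJ)/def2-SVP in the gas phase, in free energy (harmonic, 1 atm), above the separated molecules. The barrier, counted from the separated molecules, rises by 14.3 kcal/mol when free energy (harmonic, 1 atm) takes the place of electronic energy at B3LYP-D3(BJ)/def2-SVP in the gas phase. Next we give the low modes their own treatment, and the step stands at a 30.9 kcal/mol barrier at ωB97M-V/def2-TZVP//B3LYP-D3(BJ)/def2-SVP in the gas phase, in free energy (low modes after Grimme, 1 atm), above the separated molecules.

One choice remains. The standard state of a free energy for dissolved molecules is the reference concentration at which each species is counted. On that footing, the harmonic treatment yields a 28.5 kcal/mol barrier at ωB97M-V/def2-TZVP//B3LYP-D3(BJ)/def2-SVP in the gas phase, in free energy (harmonic, 1 M), above the separated molecules. The low-mode treatment yields a 29.0 kcal/mol barrier at ωB97M-V/def2-TZVP//B3LYP-D3(BJ)/def2-SVP in the gas phase, in free energy (low modes after Grimme, 1 M), above the separated molecules.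

Where does the step lead? The geometry method finds a -27.7 kcal/mol reaction energy at B3LYP-D3(BJ)/def2-SVP in the gas phase, in electronic energy, between the minima at the two ends of the path. The path closes with a -31.8 kcal/mol reaction energy at ωB97M-V/def2-TZVP//B3LYP-D3(BJ)/def2-SVP in the gas phase, in electronic energy, between the minima at the two ends of the path.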